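What does it cost to turn these two molecules into one ring? I start from the drawing: `COC[C:8]#[N+:7][S-:5].O=S(=O)(c1ccc(Cl)cc1)[C:4]#[N:1]>>COC[c:8]1[n:7][s:5][c:4](S(=O)(=O)c2ccc(Cl)cc2)[n:1]1`. As drawn, from left to right, this step is a 1,3-dipolar cycloaddition of a nitrile sulfide to a cyano group. Partner A is `COC[C:8]#[N+:7][S-:5]`, which bears S5, N7 and C8, and partner B is `[N:1]#[C:4]S(=O)(=O)c1ccc(Cl)cc1`, which bears N1 and C4. I read partner A. C8 carries a methoxymethyl group, and N7 stands between C8 and S5. Now partner B. C4 carries the sulfonyl group with its chlorophenyl ring, and N1 is the bare end of the cyano group. The product holds a five-membered ring. I need two new bonds: C8-N1 and S5-C4. C8-N7 and N1-C4 are triple as drawn, and each of them ends up inside the ring. Nothing leaves. I commit to that list.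

What does the saddle point look like? How long are the two contacts there? The optimised structure has lengths of 2.37 Å for C8-N1 and 2.39 Å for S5-C4 at the transition state. Next I want bond orders, and I fix the term: by bond order is meant the Wiberg bond order in the IAO basis, by charge the IAO charge, at B3LYP-D3(BJ)/def2-SVP. The two forming bonds show a C8-N1 bond order of 0.16 at the transition state and an S5-C4 bond order of 0.33. The two triple bonds of the drawing show a C8-N7 bond order of 2.33 and an N1-C4 bond order of 2.60. How far along the way is that? Here, C8-N1 stands at 13% of its change in bond order, and S5-C4 stands at 27% of its change in bond order. The two forming bonds have made 20% of their change in bond order on average. Where does that place the structure on the path? The saddle point is early.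

Which partner hands over electrons? Partner A has given up 0.27 e of charge at the transition state, and partner B has taken up 0.27 e of charge at the transition state. What do the frontier orbitals say? The gap from the HOMO of partner B to the LUMO of partner A at B3LYP-D3(BJ)/def2-SVP, 7.1 eV, is larger than the gap from the HOMO of partner A to the LUMO of partner B at B3LYP-D3(BJ)/def2-SVP, 3.5 eV.

Now the energies. Unless the sentence names something else, read every energy as electronic energy at ωB97M-V/def2-TZVP on geometries from B3LYP-D3(BJ)/def2-SVP in the gas phase and every barrier as measured from the separated molecules. What does it cost to bend each partner into shape? The electronic distortion energy of partner A at B3LYP-D3(BJ)/def2-SVP in the gas phase, 11.1 kcal/mol, is larger than that of partner B, 6.7 kcal/mol. What do the bent partners get back from each other? The calculation has an electronic interaction energy of -24.1 kcal/mol between the two distorted partners at the transition state at B3LYP-D3(BJ)/def2-SVP in the gas phase.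

Back to my opening question. How high is the barrier? The calculation gives a barrier that comes to -1.4 kcal/mol in electronic energy above the separated molecules at ωB97M-V/def2-TZVP//B3LYP-D3(BJ)/def2-SVP in the gas phase. From the complex it gives a barrier that comes to 8.8 kcal/mol in electronic energy above the complex of the two partners at ωB97M-V/def2-TZVP//B3LYP-D3(BJ)/def2-SVP in the gas phase. The minus sign means that the saddle point lies below the separated molecules, which first bind to a complex 10.2 kcal/mol below them. Where does the step end? The ring comes with a reaction energy that comes to -66.5 kcal/mol in electronic energy between the separate, relaxed molecules of the two sides at ωB97M-V/def2-TZVP//B3LYP-D3(BJ)/def2-SVP in the gas phase.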